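The bonds to be made and broken in `C=[CH:2][NH:3]CC(O)[C:4](N)=[O:7]>>C=[CH:2][O:7][C:4]1(N)C(O)C[NH:3]1` are these: N3-C4 forms, C2-O7 forms, and N3-C2 breaks. Its class: steps of two public data sets, computed anew, in which bonds between the same elements form, break and change their order in the same pattern.

The reactant is an open chain with a reacting atom near each end. At one end stands a vinyl group, whose inner carbon C2 is bonded to the amine nitrogen N3. N3 carries one hydrogen and links C2 to a methylene carbon. That methylene carbon is bonded to a carbon bearing a hydroxyl group, and the hydroxyl-bearing carbon is bonded to C4. C4 is the carbonyl carbon of a primary amide: it holds O7 by a double bond and carries an amino group. Two carbon atoms lie between N3 and C4, and C2 and O7 are joined by no bond in the reactant. The terminal methylene of the vinyl group, the hydroxyl group and the amino group carry no label, and none of the bonds that change touches them.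

In the same step, C4-O7 drops to a single bond. At the saddle point, N3, C4, O7 and C2 make up a ring of four atoms.

The product has a new four-membered ring, closed by N3, C4, the hydroxyl-bearing carbon and the methylene carbon. C4 now has four single bonds, to N3, O7, the amino group and the ring carbon. The vinyl group now stands on O7, and N3 still carries its hydrogen.

Electronic energies in the gas phase, barriers from the minimum at the reactant end of the path; both levels on geometries from B3LYP-D3(BJ)/def2-SVP. From B3LYP/def2-SVP to B3LYP-D3(BJ)/def2-SVP this step's barrier goes from 88.6 kcal/mol to 88.1 kcal/mol: by -0.5 kcal/mol. Eight of ten of the 96 steps of its class computed alike show a move between -1.0 kcal/mol and +0.2 kcal/mol, with a median of -0.3 kcal/mol: this step lies inside that span. The class's median move, -0.3 kcal/mol, is small: what counts on a next step of this class computed alike is the allowance: the barrier at B3LYP/def2-SVP with the median added came within 0.7 kcal/mol of the barrier at B3LYP-D3(BJ)/def2-SVP in eight of ten or more of these steps. For this step too the sum came within the allowance: 88.3 kcal/mol, 0.2 kcal/mol from its barrier at B3LYP-D3(BJ)/def2-SVP; taken as it is, the barrier at B3LYP/def2-SVP misses that at B3LYP-D3(BJ)/def2-SVP by 0.5 kcal/mol; this step is itself among the 96 steps counted.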